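You start from the drawing: `CC(C)C[c:11]1[n:8][n:2][cH:9][n:1][n:6]1.[CH:3]#[CH:5]>>CC(C)C[C@:11]12[N:8]=[N:2][C@H:9]([N:1]=[N:6]1)[CH:5]=[CH:3]2`. The step drawn here, read from left to right, is a Diels-Alder reaction of an azine with an alkyne. What sits on the two ring carbons? C11 carries an isobutyl group, joined through its methylene carbon, and C9 carries one hydrogen. Each of these carbons has two nitrogen neighbours: N8 and N6 on C11, N2 and N1 on C9. The ring has six atoms, four of them nitrogen, and those nitrogens stand in two bonded pairs, N8-N2 and N6-N1. And the partner? It is acetylene: two carbons, C3 and C5, each with one hydrogen, joined by a triple bond. Which bonds are new? Two bonds form, C11-C3 and C9-C5. C3-C5 is a double bond in the product. C11-N8, C11-N6, N2-C9 and N1-C9 each drop to a single bond, while N8-N2 and N6-N1 each rise to a double bond. What do you get? The product is bicyclic: C11 and C9 are its bridgeheads, linked by three bridges of two atoms each. Every barrier is taken from the separated molecules; no structure was relaxed in a solvent model: each such model acts on the gas-phase geometries as they are; all barriers rest on electronic energies from B3LYP-D3(BJ)/def2-SVP. The barrier of this step is 14.0 kcal/mol in a conductor-like polarizable continuum model of acetonitrile, 15.0 kcal/mol in the SMD (solvation model based on density) continuum model of acetonitrile; that makes a shift of +1.0 kcal/mol. In the class as counted, 182 steps, the same change of model shifts the barrier by +1.8 kcal/mol in the median, and by +1.3 kcal/mol to +2.3 kcal/mol in eight of ten; this step is one of the counted; it lies below that span. For a further step that belongs to this class, the barrier in the SMD model of acetonitrile is estimated as the one in the conductor-like model of acetonitrile plus 1.8 kcal/mol, the margin being 0.5 kcal/mol, the span's greatest distance from the median; no error of a continuum model is in that margin, only the spread of the shift. For the step at hand, 14.0 kcal/mol plus 1.8 kcal/mol gives 15.8 kcal/mol; computed in the SMD model of acetonitrile, the barrier is 15.0 kcal/mol, so that 0.8 kcal/mol lies between the two, outside the margin; the barrier in the conductor-like model of acetonitrile, left as it is, lies 1.0 kcal/mol from the value computed in the SMD model of acetonitrile.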